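`CCOC(=O)/[C:4]([CH:10]=[CH2:7])=[CH:5]/[CH:11]=[CH:3]\[CH3:8]>>CCOC(=O)[C:4](=[CH:10]/[CH3:7])/[CH:5]=[CH:11]\[CH:3]=[CH2:8]`

`c1ccc(/[C:4]([CH:10]=[CH2:7])=[CH:5]/[CH:11]=[CH:3]\[CH3:8])cc1>>c1ccc([C:4](=[CH:10]/[CH3:7])/[CH:5]=[CH:11]\[CH:3]=[CH2:8])cc1`

One class holds both reactions shown: taken from left to right as drawn, either one is a [1,7]-sigmatropic hydrogen shift.

The one change between the two structures is the group on C4: ethoxycarbonyl in the ethoxycarbonyl member, phenyl in the phenyl member. On the left-hand side of each reaction stands one molecule, an open chain of seven carbons with three double bonds, linked C7, C10, C4, C5, C11, C3, C8. There C7 is a methylene end and C8 is a methyl end that holds H8. On the right-hand side stands one molecule again, with C8 as the methylene end and C7 as the methyl end that holds H8. For both members, the right-hand side has the bond H8-C7, which the left-hand side lacks, and the bond H8-C8 is gone. Along the chain, C8-C3, C11-C5 and C4-C10 each rise to a double bond, while C3-C11, C5-C4 and C10-C7 each drop to a single bond. The changed group sits directly on C4 on both sides, so it stands on an atom whose bonds change. C10 lies between C4 and C7; C5, C11 and C3 lie between C4 and C8. Neither C7 nor C8 bears the group.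

Both reaction energies are defined alike: the difference between the reactant and the product, each at its lowest located minimum, with the left-hand side subtracted; which member has the lower, that is the more negative, reaction energy is said only for differences above 1.0 kcal/mol; reactants and products keep the structures optimised at B3LYP-D3(BJ)/def2-SVP, at whichever level their energy is computed; neither the kind of energy nor the medium changes: each number is an electronic reaction energy in the gas phase.

At B3LYP/def2-SVP the ethoxycarbonyl member shows a reaction energy of 1.6 kcal/mol, the phenyl member one of 2.7 kcal/mol; the ethoxycarbonyl member's reaction energy is the lower of the two, by 1.1 kcal/mol.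

The ethoxycarbonyl member has a reaction energy of 0.6 kcal/mol at B3LYP-D3(BJ)/def2-SVP, the phenyl member one of 1.5 kcal/mol, 0.9 kcal/mol from each other: no lower member is named.

The difference, the phenyl member's reaction energy less the ethoxycarbonyl member's, is what a formal exchange would cost or give: the phenyl member's reaction forwards together with the ethoxycarbonyl member's backwards.

The shifts from B3LYP/def2-SVP to B3LYP-D3(BJ)/def2-SVP are -1.0 kcal/mol (the ethoxycarbonyl member) and -1.2 kcal/mol (the phenyl member): the difference goes from +1.1 kcal/mol to +0.9 kcal/mol, a change of 0.2 kcal/mol.

For 164 pairs from 66 reactions of the class, the median sizes are 1.1 kcal/mol for the shift of a reaction energy and 0.3 kcal/mol for the change of a difference; in eight pairs out of ten the change stays at 0.7 kcal/mol or less; a lower member can be named at B3LYP/def2-SVP in 92 pairs: at B3LYP-D3(BJ)/def2-SVP the same member is lower in 82, the other in none, and the call is too close in 10; this pair was itself counted.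

For one more pair from the class, estimate the difference at B3LYP-D3(BJ)/def2-SVP by the one at B3LYP/def2-SVP; eight times out of ten the two lie within 0.7 kcal/mol; the lower member stays the lower in 82 of 92 pairs that can be ranked; for a single reaction energy the median shift is 1.1 kcal/mol, two times the difference's 0.3 kcal/mol or more; what is measured is the change of level, not the error of either level.

In this pair the difference changes by 0.2 kcal/mol, within the rule's 0.7 kcal/mol; at B3LYP/def2-SVP the lower reaction energy belongs to the ethoxycarbonyl member; at B3LYP-D3(BJ)/def2-SVP the call is too close.

How often such an estimate holds was counted on some computed cases of the class; for further cases it may hold less often.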